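Notes to self: one saddle point, several numbers that all get called the barrier.

Reading the groups off `c1ccc([C:9]#[N+:2][S-:7])cc1.CC(=O)O[CH:4]=[CH2:1]>>CC(=O)O[C@@H:4]1[C:9](c2ccccc2)=[N:2][S:7][CH2:1]1`: a phenyl ring sits on C9, which is joined to N2, and S7 ends that chain. N2 carries the formal positive charge and S7 the formal negative one. In the alkene the acetoxy group sits on C4, and C1 is a methylene end. Two bonds form, C9-C4 and S7-C1. C4-C1 drops to a single bond. C9-N2 is drawn triple on the left and double on the right. The product is a five-membered ring. The acetoxy group stays on C4 and the phenyl ring on C9.

The step drawn here, read from left to right, is a 1,3-dipolar cycloaddition of a nitrile sulfide to an alkene.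

So what is open? How high is the climb to the saddle point? Which number carries that name once vibrations, heat and the standard state enter? How far does it move when the method changes on the same geometries, and when a solvent comes in?

Here the level is ωB97M-V/def2-TZVP//B3LYP-D3(BJ)/def2-SVP in the gas phase, energies are told in electronic energy and a barrier is measured from the separated molecules, save where something else is named.

On that footing the saddle point has a barrier of 10.6 kcal/mol at ωB97M-V/def2-TZVP//B3LYP-D3(BJ)/def2-SVP in the gas phase, in electronic energy, above the separated molecules. Now walk through the kinds of energy. Next comes a barrier of 11.4 kcal/mol at ωB97M-V/def2-TZVP//B3LYP-D3(BJ)/def2-SVP in the gas phase, in electronic energy with zero-point energy, above the separated molecules. The following rung holds a barrier of 10.9 kcal/mol at ωB97M-V/def2-TZVP//B3LYP-D3(BJ)/def2-SVP in the gas phase, in enthalpy, above the separated molecules.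

The free energy of activation is the gap in Gibbs free energy between the saddle point and the starting molecules at a chosen temperature and standard state. The first version of it is a barrier of 23.6 kcal/mol at ωB97M-V/def2-TZVP//B3LYP-D3(BJ)/def2-SVP in the gas phase, in free energy (harmonic, 1 atm), above the separated molecules. Swapping the treatment of the low modes leads to a barrier of 24.7 kcal/mol at ωB97M-V/def2-TZVP//B3LYP-D3(BJ)/def2-SVP in the gas phase, in free energy (low modes after Grimme, 1 atm), above the separated molecules. Swapping the standard state instead leads to a barrier of 21.7 kcal/mol at ωB97M-V/def2-TZVP//B3LYP-D3(BJ)/def2-SVP in the gas phase, in free energy (harmonic, 1 M), above the separated molecules. With both swaps the calculation lands on a barrier of 22.8 kcal/mol at ωB97M-V/def2-TZVP//B3LYP-D3(BJ)/def2-SVP in the gas phase, in free energy (low modes after Grimme, 1 M), above the separated molecules.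

Now keep the structures and change the method. One set of structures, the saddle point and the minima on both sides as optimised at B3LYP-D3(BJ)/def2-SVP, gives a barrier in electronic energy above the separated molecules in the gas phase of 6.1 kcal/mol at B3LYP-D3(BJ)/def2-SVP, 10.4 kcal/mol at M06-2X/6-31G(d), 7.6 kcal/mol at PBE0-D3(BJ)/def2-TZVP, 10.0 kcal/mol at ωB97X-D/def2-SVP and 10.6 kcal/mol at ωB97M-V/def2-TZVP. Take the methods one at a time. Set against B3LYP-D3(BJ)/def2-SVP, PBE0-D3(BJ)/def2-TZVP//B3LYP-D3(BJ)/def2-SVP raises the barrier, counted from the separated molecules, by 1.5 kcal/mol; both barriers are in electronic energy in the gas phase. Set against B3LYP-D3(BJ)/def2-SVP, ωB97X-D/def2-SVP//B3LYP-D3(BJ)/def2-SVP raises the barrier, counted from the separated molecules, by 3.9 kcal/mol; both barriers are in electronic energy in the gas phase. Set against B3LYP-D3(BJ)/def2-SVP, M06-2X/6-31G(d)//B3LYP-D3(BJ)/def2-SVP raises the barrier, counted from the separated molecules, by 4.3 kcal/mol; both barriers are in electronic energy in the gas phase.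

Last question: what does a continuum solvent do to the step? Going from the gas phase to a conductor-like polarizable continuum model of toluene at B3LYP-D3(BJ)/def2-SVP, in electronic energy, raises the barrier, counted from the separated molecules, by 1.7 kcal/mol, and going from the gas phase to the SMD (solvation model based on density) continuum model of toluene at B3LYP-D3(BJ)/def2-SVP, in electronic energy, raises the barrier, counted from the separated molecules, by 2.2 kcal/mol. Going from the gas phase to a conductor-like polarizable continuum model of acetonitrile at B3LYP-D3(BJ)/def2-SVP, in electronic energy, raises the barrier, counted from the separated molecules, by 3.3 kcal/mol, and going from the gas phase to the SMD (solvation model based on density) continuum model of acetonitrile at B3LYP-D3(BJ)/def2-SVP, in electronic energy, raises the barrier, counted from the separated molecules, by 3.1 kcal/mol.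

And where does the step lead? The optimisation method gives a reaction energy of -34.0 kcal/mol at B3LYP-D3(BJ)/def2-SVP in the gas phase, in electronic energy, between the minima at the two ends of the path. The step has a reaction energy of -43.9 kcal/mol at ωB97M-V/def2-TZVP//B3LYP-D3(BJ)/def2-SVP in the gas phase, in electronic energy, between the minima at the two ends of the path.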